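How high is the barrier for this amide to turn over? Before any figure, look at the molecule: `C1C[CH2:1][C@H:2](N1S(=O)(c1cccc2cccnc21)=[O:3])[C:9](=[O:4])[NH:8][c:7]1cc(cc[c:6]1C)C(F)(F)F`. Both geometries and energies are those of a neural network potential, OrbMol v2. The drawing serves for both ends of the step, with the same bonds and the same stereocentre at C2, and everything of interest lies in the shape. The step is a turn around the carbon-nitrogen bond of an N-aryl amide.

The moving part is C9-N8. On its carbon side, C9 carries the carbonyl oxygen O4 and joins C2, a ring carbon of a pyrrolidine. The nitrogen of that ring bears a sulfonyl group, which in turn holds a quinoline, and O3 is a sulfonyl oxygen. On the other side, N8 carries H8 and C7. C7 belongs to a benzene ring with a methyl group on its neighbour C6 and a trifluoromethyl group further round.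

The drawing leaves several things open. Which atoms swap sides of the bond? What happens at N8 on the way? Does H8 stay near O3? What else moves along with the turn? And what does the whole step cost?

Take the swap first. C7 and H8 trade places: C7 is on the side of O4 at the start, H8 at the end. The torsion angle O4-C9-N8-H8 runs from about -175° at the start to 114° at the saddle and to about 10° at the end. The torsion O4-C9-N8-C7 passes from about 0° at the start to -115° in the transition state and to about 175° at the end. At the saddle point C7 and H8 straddle the carbonyl plane and lean away from O4.

Now follow the atoms of the amide itself. At the start the sum of the three bond angles at N8 is 360°, at the transition state about 340°, at the end 358°. C9-N8 stands at 1.44 Å in the transition structure, against 1.36 Å at the start and 1.37 Å at the end. C9-O4 stands at 1.20 Å at the saddle point, against 1.22 Å at the start and 1.21 Å at the end.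

Next comes the sulfonyl side. The distance H8···O3 runs from 2.1 Å at the start to 2.3 Å in the transition state and to 3.9 Å at the end.

Then look at the neighbours. A turn about C7-N8 comes with the motion. The tilt about C7-N8, counted from flat, is about 15° at the start, about 15° at the saddle and about 55° at the end. A turn about C9-C2 comes with the motion. At the saddle point the dihedral angle N8-C9-C2-C1 comes to 179°; it is about 145° at the start and about -135° at the end.

That leaves the energies, which answer the question. The measure is gas-phase electronic energy, from the first minimum, except where stated. The path crosses a saddle point 14.8 kcal/mol above the start in electronic energy. One initial conformer stands behind the barrier. Thermal corrections give 15.5 kcal/mol as the free energy of activation at 298 K (Grimme's treatment of low modes). The potential approximates ωB97M-V with def2-TZVPD. The end lies 2.8 kcal/mol above the start in electronic energy. In free energy at 298 K the end lies at 4.0 kcal/mol against the start. That leaves 12.0 kcal/mol in electronic energy for the reverse step. Just one of the two paths over the top was calculated.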